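`C/[N:7]=[C:3](\C)[CH-:9][N+:4]#[C:6]c1cccc([N+](=O)[O-])c1`

Keep your eye on C6-N7, C3-N7, C9-C3 and C6-N4 as you read this step: `C/[N:7]=[C:3](\C)[CH-:9][N+:4]#[C:6]c1cccc([N+](=O)[O-])c1>>C[n:7]1[c:3](C)[cH:9][n:4][c:6]1-c1cccc([N+](=O)[O-])c1`. As drawn, from left to right, this step is a ring closure of a C-imidoyl nitrile ylide to an imidazole.

What do you have on the left? An open chain, running from N7 through C3, C9 and N4 to C6. You can find a formal minus charge on C9 and a formal plus charge on N4. N7 is tied to C3 by a double bond, and N4 is tied to C6 by a triple bond. What do you have on the right? An imidazole, a ring of five atoms, with neither formal charge left in it.

Which bond is new on the product side? C6-N7 forms, joining the two ends of the chain and closing the ring. Which bond is gone? None is lost altogether, and no atom leaves. What you do see, in the drawing of the ring with localised double bonds, is a shift among the bonds of the chain: C3-N7 drops to a single bond, C9-C3 rises to a double bond, and C6-N4 drops from a triple bond to a double bond.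

What sits at the reacting atoms? At one end of the new bond, C6 carries a meta-nitrophenyl ring; at the other end, N7 carries a methyl group. C3 carries a second methyl group, and C9 carries one hydrogen.

A reaction energy here is the product side's energy less the reactant side's, taken between the reactant and the product, each at its lowest located minimum; in this class one molecule becomes another; the level is B3LYP-D3(BJ)/def2-SVP in the gas phase, for geometries and harmonic frequencies too. This step has an electronic reaction energy of -62.1 kcal/mol; with zero-point energy it stands at -58.8 kcal/mol: a correction of +3.3 kcal/mol. Every vibration keeps some energy even at absolute zero, its zero-point energy; no molecule is gained or lost here, so the correction reflects stiffer or softer vibrations, not more or fewer of them. Over all 14,077 computed steps in which one molecule becomes another, whatever their class, none larger than 26 non-hydrogen atoms, the middle one of the corrections is 0.0 kcal/mol; four in five stay between -0.9 kcal/mol and +1.8 kcal/mol; so a step of no known class is estimated by its electronic reaction energy unchanged, with 1.8 kcal/mol as the margin. In this class by itself 43 steps are counted: a median correction of +3.0 kcal/mol, with four in five from +2.7 kcal/mol to +3.3 kcal/mol; this step lies at the upper end of that range. The finer rule puts the reaction energy with zero-point energy of a further step of the class at its electronic reaction energy plus 3.0 kcal/mol, margin 0.3 kcal/mol, as far as that range reaches from the median; the margins told here describe the correction's spread, not the reaction energy's accuracy. On this step the coarser rule adds nothing: -62.1 kcal/mol against -58.8 kcal/mol computed, 3.3 kcal/mol apart, outside the coarser rule's margin of 1.8 kcal/mol. By the class's rule the estimate is -62.1 kcal/mol plus 3.0 kcal/mol, or -59.1 kcal/mol: a gap of 0.3 kcal/mol to the computed -58.8 kcal/mol, inside that rule's margin of 0.3 kcal/mol; on this step the class's rule is the closer of the two.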